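`F[C:4]([CH:5]=[CH2:8])=[CH2:6].O=C1C=CC(=O)[CH:7]=[C:9]1Br`

Look at the ring of atoms in which the bonds change: C4, C5, C8, C9, C7 and C6. At the saddle point these reacting atoms form a ring of six, and the shape is exo. Where do they come from? Four belong to the diene `F[C:4]([CH:5]=[CH2:8])=[CH2:6]`, whose fluorine stands on C4. The other two, C7 and C9, belong to the ring dione `O=C1C=CC(=O)[CH:7]=[C:9]1Br`, with the bromine on C9.

What has to happen on the way to `O=C1C=CC(=O)[C@H:7]2[CH2:6][C:4](F)=[CH:5][CH2:8][C@@:9]12Br`? You can read it off the drawings. C8-C9 forms and C6-C7 forms, which makes two new bonds. Inside the diene, C8-C5 drops to a single bond and C4-C6 drops to a single bond, while C5-C4 rises to a double bond. In the partner, C9-C7 drops to a single bond. C9 ends up carrying the bromine at the junction of the two rings of the product, and C7 keeps its hydrogen at the other junction.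

Now for the question that concerns us today. The saddle point and the minima on both sides were optimised once, at B3LYP-D3(BJ)/def2-SVP in the gas phase, and every other level of theory is a single point on those structures. How high is the barrier at the geometry's own level? What does each of the other levels make of it? Before any energy, you need the convention: barriers are counted from the separated molecules; unless something else is named they are given in electronic energy, in the gas phase, at B3LYP-D3(BJ)/def2-SVP.

Start with the geometry's own level, where the calculation finds a barrier in electronic energy above the separated molecules at B3LYP-D3(BJ)/def2-SVP in the gas phase that comes to 12.3 kcal/mol. Next in line, keeping the same basis set, comes a barrier in electronic energy above the separated molecules at PBE0-D3(BJ)/def2-SVP//B3LYP-D3(BJ)/def2-SVP in the gas phase that comes to 10.1 kcal/mol. Then turn to the two levels with the other basis set. One of them yields a barrier in electronic energy above the separated molecules at M06-2X/def2-TZVP//B3LYP-D3(BJ)/def2-SVP in the gas phase that comes to 18.2 kcal/mol. For the remaining one you get a barrier in electronic energy above the separated molecules at ωB97M-V/def2-TZVP//B3LYP-D3(BJ)/def2-SVP in the gas phase that comes to 18.4 kcal/mol.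

What about the energy of the reaction as a whole? At the geometry's own level the step has a -44.0 kcal/mol reaction energy in electronic energy between the separate, relaxed molecules of the two sides at B3LYP-D3(BJ)/def2-SVP in the gas phase. The single point that shares its basis set gives a -54.0 kcal/mol reaction energy in electronic energy between the separate, relaxed molecules of the two sides at PBE0-D3(BJ)/def2-SVP//B3LYP-D3(BJ)/def2-SVP in the gas phase. After that stands a -42.7 kcal/mol reaction energy in electronic energy between the separate, relaxed molecules of the two sides at M06-2X/def2-TZVP//B3LYP-D3(BJ)/def2-SVP in the gas phase. The series closes with a -45.8 kcal/mol reaction energy in electronic energy between the separate, relaxed molecules of the two sides at ωB97M-V/def2-TZVP//B3LYP-D3(BJ)/def2-SVP in the gas phase.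

Which way, and by how much, does each level shift the barrier? Take them in the same order. Set against B3LYP-D3(BJ)/def2-SVP, PBE0-D3(BJ)/def2-SVP//B3LYP-D3(BJ)/def2-SVP lowers the barrier, counted from the separated molecules, by 2.2 kcal/mol, both in electronic energy in the gas phase. Set against B3LYP-D3(BJ)/def2-SVP, M06-2X/def2-TZVP//B3LYP-D3(BJ)/def2-SVP raises the barrier, counted from the separated molecules, by 5.9 kcal/mol, both in electronic energy in the gas phase. Set against B3LYP-D3(BJ)/def2-SVP, ωB97M-V/def2-TZVP//B3LYP-D3(BJ)/def2-SVP raises the barrier, counted from the separated molecules, by 6.1 kcal/mol, both in electronic energy in the gas phase.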